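Which bonds change in this molecule, and what margin on its barrier do I keep for a further step of this sort?

Start from the drawing, `CC(C)[N+:9](O)([O-:3])[CH3:1]>>CC(C)[N:9](O)[O:3][CH3:1]`, and read off what sits on the reacting atoms. The nitrogen N9 carries four groups: an isopropyl group, a hydroxyl group, the methyl carbon C1 and the oxygen O3. N9 bears a positive formal charge and O3 a negative one, so the molecule is neutral overall, with the two charges on neighbouring atoms. A carbon-oxygen bond forms and a carbon-nitrogen bond breaks: this step and the other members of its class, steps that start from one molecule, taken from a public data set and computed anew, share this pattern of bonds. Membership goes by the changing bonds and by which of them share an atom, not by what else the molecule bears; the largest member has 10 non-hydrogen atoms.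

The isopropyl group is joined to N9 through its central carbon, which bears two methyl groups and one hydrogen. The methyl carbon C1 has three hydrogens and N9 as its neighbours, and O3 has N9 as its single neighbour. In this step C1-O3 forms, between the methyl carbon and the oxygen with the negative formal charge, and C1-N9 breaks. At the saddle point the reacting atoms C1, O3 and N9 form a ring of three atoms. The product, `[CH3:1][O:3][N:9](O)C(C)C`, is an isomer of the reactant. New in it is the bond from O3 to C1: O3 now bears C1 and N9, a methoxy group on nitrogen, and neither N9 nor O3 carries a formal charge.

One level throughout, B3LYP-D3(BJ)/def2-SVP, geometries and harmonic frequencies included; 298.15 K, an ideal gas at 1 atm; in this class one molecule passes through the saddle point; each barrier is taken from the minimum at the reactant end of the path. From electronic to Gibbs free energy a barrier adds three changes: zero-point energy, thermal enthalpy, and entropy times minus the temperature. In free energy the barrier of this step reads 64.6 kcal/mol, in electronic energy 67.4 kcal/mol: they differ by the correction, -2.8 kcal/mol. The entropy term alone comes to -0.5 kcal/mol: a single molecule keeps its translation and nearly all its rotation on the way to the saddle point. The class is counted over 137 steps: their median correction is -2.3 kcal/mol, and four in five of them fall between -3.4 kcal/mol and -0.6 kcal/mol; the step told here lies inside that range. A margin of 1.7 kcal/mol around the electronic barrier less 2.3 kcal/mol took in at least four in five of these steps: keep it for a further step. Checked on this step itself: 65.1 kcal/mol from the rule, 64.6 kcal/mol from the calculation, a distance of 0.5 kcal/mol, inside the margin.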